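Start with what is drawn. The reactant `C[N:4]([CH2:9][CH:2]=[CH2:8])[C:3](C(F)(F)F)=[CH2:6]` has one nitrogen, N4, that carries three carbon groups: a methyl group, an allyl group attached through the methylene C9, and a vinyl carbon C3. C3 also bears the trifluoromethyl group and is double-bonded to the terminal methylene C6. In the allyl arm, C9 is joined to C2, and C2 is double-bonded to the terminal methylene C8. The product `C/[N:4]=[C:3](/C(F)(F)F)[CH2:6][CH2:8][CH:2]=[CH2:9]` is an imine with a butenyl chain on C3.

Comparing the two drawings gives the list of changes. C6-C8 forms. N4-C9 breaks. C3-N4 rises to a double bond, and so does C9-C2. C6-C3 drops to a single bond, and C2-C8 does likewise. The reacting atoms make a ring of six atoms at the transition state, in a chair shape.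

What would one expect from the structures alone? The forecaster reasoned that the methyl-bearing nitrogen should push electrons toward C6 and make it a good nucleophile. It reasoned that nitrogen should be reluctant to let go of C9, so the new carbon-carbon bond was expected to change before the old nitrogen-carbon bond. The forecaster judged that a step releasing energy yet needing much reorganisation should have its transition state in the middle of the path. On the barrier, the forecaster thought that the methyl group would help and that the trifluoromethyl group would hurt by weakening the enamine. The forecaster pictured a single pass over one transition state, and it expected no intermediate on the way.

Now to the computed path, with two conventions stated beforehand. On energies, barriers are counted from the minimum at the reactant end of the path; unless something else is named they are given in electronic energy, in the gas phase, at B3LYP-D3(BJ)/def2-SVP. On bonding, by bond order is meant the Wiberg bond order in the IAO basis.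

The thing to watch on the climb is the pair of bonds at the two ends of the six-atom ring. In the calculation, at 25% of the stretch of the path in which the bonds change the electronic energy at B3LYP-D3(BJ)/def2-SVP in the gas phase is 23.9 kcal/mol above the minimum at the reactant end of the path, with C6-C8 at 2.41 Å (bond order 0.15), N4-C9 at 1.71 Å (0.79).

Where is the top? The blind forecast that the transition state would be central holds: judged by how far the bond changes have come, the transition state is central. The height of that top comes out as a barrier in electronic energy above the minimum at the reactant end of the path at B3LYP-D3(BJ)/def2-SVP in the gas phase that comes to 32.9 kcal/mol. A second look at the same geometries yields a barrier in electronic energy above the minimum at the reactant end of the path at ωB97M-V/def2-TZVP//B3LYP-D3(BJ)/def2-SVP in the gas phase that comes to 36.9 kcal/mol. Against the first of these two values, the blind forecast of 29.0 kcal/mol for the barrier in electronic energy above the minimum at the reactant end of the path at B3LYP-D3(BJ)/def2-SVP in the gas phase lies 3.9 kcal/mol under the calculated value.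

Do the two ring-end bonds change one after the other? The blind forecast that C6-C8 would change before N4-C9 along the path stays open: the calculation does not settle it.

As for the form of the path, the forecast that the path would run in one stage holds: along the path the bonds change in one stage.

What remains is a look at the same pair of atom contacts at a point by the product end of the path. There, at 97% of the stretch of the path in which the bonds change the electronic energy at B3LYP-D3(BJ)/def2-SVP in the gas phase is 8.2 kcal/mol above the minimum at the reactant end of the path, with C6-C8 at 1.64 Å (bond order 0.91), N4-C9 at 2.47 Å (0.05).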